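The forecaster could see the two drawn reactants, the drawn product, the bonds that change and the method to be used; it could see no energy, no distance and no bond order from the calculation. The structures are these: partner A is `C[C:7](=[O:9])[CH:1]=[C:8]=[O:6]`, which bears C1, O6, C7, C8 and O9, and partner B is `[CH:5]#[C:4]OCC`, which bears C4 and C5. In partner A the acetyl oxygen O9 is joined to C7, C7 to C1, and C1 to the ketene carbon C8, which carries the terminal oxygen O6. In partner B the ethoxy group stands on C4, and C5 is the end of the triple bond that bears hydrogen. The product `CCO[c:4]1[cH:5][c:8](=[O:6])[cH:1][c:7](C)[o:9]1` is a six-membered ring with one ring oxygen. Two bonds are made on the way to it: O9-C4 forms and C8-C5 forms.

The forecaster reasoned that C8 would be the electrophilic site of partner A, made more so by the neighbouring acetyl group. It reasoned that the ethoxy oxygen on C4 should push electron density toward C5, so that C5 would be the nucleophilic end of partner B. From this the forecaster expected the carbon-carbon contact to be the shorter of the two at the saddle point, though still not a finished bond. The forecaster thought that O9 would approach C4 only once the other bond had developed, so that this distance should remain long. For the barrier, the forecaster argued that the two partners should suit each other in polarity and that C8 should be open to approach, so that the climb would be low. The forecaster expected a strong release of energy on closing the ring, and it reasoned that this would push the transition state toward the reactant side.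

The geometry of the saddle point comes next, beginning with the carbon-carbon contact. The optimised structure has a C8-C5 distance of 2.14 Å at the transition state. For this length, the forecast of 2.15 Å for C8-C5 is 0.01 Å longer than the calculated value and counts as a hit. The contact between the acetyl oxygen and the ethoxy-bearing carbon appears as an O9-C4 distance of 2.69 Å. The forecast of 2.75 Å for O9-C4 is 0.06 Å longer than the calculated value and counts as a hit. For scale, the finished ring shows a C8-C5 distance of 1.46 Å at the product end of the path and an O9-C4 distance of 1.35 Å.

The motion across the saddle point is described by a single imaginary frequency of 227i cm-1. Within that mode, C8-C5 makes up 98% of the stretching of the two forming bonds in the imaginary mode, and O9-C4 makes up 2% of the stretching of the two forming bonds in the imaginary mode.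

How much bonding these distances carry is a question for the bond orders, and here the charges are IAO charges and the bond orders are of Wiberg's kind, in the IAO basis, at B3LYP-D3(BJ)/def2-SVP. In the calculation C8-C5 has made 25% of its change in bond order at the transition state, while O9-C4 has made 2% of its change in bond order. The electron count of the two molecules has also shifted at this point: partner B has given up 0.23 e of charge at the transition state. Averaged over both contacts, on average the two forming bonds stand at 13% of their change in bond order at the transition state. As to the place of the saddle point along the path, the blind forecast that the transition state would be early holds: this is an early transition state.

What remains is the height of the climb, and a convention is needed for it: barriers are counted from the complex of the two partners; unless something else is named they are given in electronic energy with zero-point energy, in the gas phase, at B3LYP-D3(BJ)/def2-TZVP//B3LYP-D3(BJ)/def2-SVP. Closing the ring comes with a reaction energy in electronic energy with zero-point energy between the minima at the two ends of the path at B3LYP-D3(BJ)/def2-TZVP//B3LYP-D3(BJ)/def2-SVP in the gas phase that comes to -56.7 kcal/mol. The computed path passes over a barrier in electronic energy with zero-point energy above the complex of the two partners at B3LYP-D3(BJ)/def2-TZVP//B3LYP-D3(BJ)/def2-SVP in the gas phase that comes to 10.6 kcal/mol. On that height, the blind forecast of 12.0 kcal/mol for the barrier in electronic energy with zero-point energy above the complex of the two partners at B3LYP-D3(BJ)/def2-TZVP//B3LYP-D3(BJ)/def2-SVP in the gas phase lies 1.4 kcal/mol over the calculated value and counts as a hit.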